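What sits on and next to the reacting atoms in `CS[C:2](=[S:6])[O:7][c:3]1cccc(-c2ccncc2)c1>>CS[C:2]([S:6][c:3]1cccc(-c2ccncc2)c1)=[O:7]`? C2 is a thiocarbonyl carbon: it carries S6 through a double bond, O7 through a single bond, and a methylthio group as its third substituent. O7 links C2 to C3. C3 is a carbon of a benzene ring, and both ring carbons beside it bear hydrogen.

What else does the aryl group carry? One ring position meta to C3 bears a pyridine ring, joined through the pyridine carbon opposite its nitrogen. The benzene ring has no other substituent besides O7.

As drawn, from left to right, this step is a 1,3 shift of an aryl group from oxygen to sulfur in O-aryl thiono compounds.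

Which atoms carry the change? S6, C2, O7 and C3 make a chain in the drawn reactant. S6 and C3 stand at its two ends, unbonded, with C2 and O7 between them.

What is new in the product? C3-S6 forms and C3-O7 breaks. O7-C2 rises to a double bond, and C2-S6 drops to a single bond. C3 now bears sulfur on the ring, C2 is a carbonyl carbon with O7 as its oxygen, and S6 bridges C2 and the benzene ring.

Gas phase, electronic energies, barriers from the reactant at its lowest located minimum; the geometries come from B3LYP-D3(BJ)/def2-SVP. 40.3 kcal/mol at B3LYP-D3(BJ)/def2-SVP, 37.8 kcal/mol at B3LYP-D3(BJ)/def2-TZVP: this step's barrier moves by -2.5 kcal/mol between the two. In its class 253 steps are computed alike, median move -2.3 kcal/mol; between -2.5 kcal/mol and -1.9 kcal/mol fall eight of ten moves: this step lies at the lower edge of that span. The class's median added to the barrier at B3LYP-D3(BJ)/def2-SVP estimates the barrier at B3LYP-D3(BJ)/def2-TZVP for a next step computed alike, 0.4 kcal/mol being the allowance: eight of ten or more of the counted steps lay inside. Taken as it is, this step's barrier at B3LYP-D3(BJ)/def2-SVP misses the one at B3LYP-D3(BJ)/def2-TZVP by 2.5 kcal/mol; the sum comes to 38.0 kcal/mol with the median, 0.2 kcal/mol away: within the allowance. This step is itself among the 253 steps counted.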